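I begin with what the forecaster had in front of it. It saw the structures, the bonds that change, the level and the medium. It saw nothing that the calculation produced. I take the same view. The reaction as drawn is `[C@@H]([N:7]1Cc2ccccc2C1)(C(=O)OC)CC(C)C.C(=C)[CH2:4][Br:3]>>C(OC)([C@H](CC(C)C)[N+:7]1([CH2:4]C=C)Cc2ccccc2C1)=O.[Br-:3]`.

As drawn, the step is a displacement of halide from an alkyl halide by a tertiary amine.

I read the drawing. In the substrate, N7 is a ring nitrogen. Its five-membered ring is fused to a benzene ring. N7 bears three carbons: two ring methylenes and the carbon with the ester group and the isobutyl chain. In the allyl bromide, C4 carries Br3 and the vinyl group. N7-C4 forms. C4-Br3 breaks. The product side shows a cation with a formal plus charge on N7, beside a bromide ion.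

Now the forecaster's reasoning. The forecaster reasoned that two neutral partners giving ions would need a late transition state. It expected the vinyl group to help at C4. Bromide should leave readily. The forecaster thought the ring would leave the lone pair of N7 exposed. The forecaster argued that the branched carbon and the ester group would raise the barrier. The forecaster concluded on one barrier figure from that balance. A late geometry should show C4-Br3 clearly stretched from its normal length. N7-C4 should be fairly developed. The forecaster reasoned that the branching at N7 and the allylic carbon would keep that bond slightly long.

I turn to the calculation. OrbMol v2 (a neural network potential) produced the structures and energies. Counting starts at the separate molecules, with gas-phase electronic energy, unless noted.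

How high is the climb? It comes out as a 21.2 kcal/mol barrier. The blind forecast of 14.0 kcal/mol for the barrier ended up 7.2 kcal/mol too low. The path began from one initial conformer.

Now the geometry. GFN2-xTB gave both the charges and the Wiberg bond orders.

I begin with the bond that breaks. The reactant has C4-Br3 at 1.96 Å at the start of the path. Next comes C4-Br3 at 2.63 Å at the saddle. The forecast of 2.50 Å for C4-Br3 turned out 0.13 Å too short. The optimised structure also has a C4-Br3 bond order of 0.41.

Now N7-C4, the new bond. The product has an N7-C4 separation of 1.53 Å at the product end. I then read an N7-C4 bond order of 0.37 at the saddle point. The distance to set beside it is N7-C4 at 1.97 Å at the saddle. The guess of 2.08 Å for N7-C4 lay 0.11 Å too long. The potential aims to copy ωB97M-V/def2-TZVPD.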